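What happens at the reacting atoms of this step, and what margin do I keep on a further step of its class?

Start with the groups on the reacting atoms, which you can read straight off the drawing: `Fc1cc(F)cc([C@H:5]([CH:1]=[CH2:2])[O:4][C:3](C(Cl)(Cl)Cl)=[NH:8])c1>>Fc1cc(F)cc(/[CH:5]=[CH:1]/[CH2:2][NH:8][C:3](C(Cl)(Cl)Cl)=[O:4])c1`.

As drawn, from left to right, this step is a [3,3]-sigmatropic rearrangement of an allylic imidate to an amide (the Overman type).

Take the left side first. The molecule there is the allylic imidate. C5 is a stereocentre and bears one hydrogen, O4, a vinyl group made of C1 and C2, and a benzene ring with two fluorine atoms, each meta to C5. C2 is the methylene end of that vinyl group. O4 links C5 to C3. C3 carries a trichloromethyl group and a double bond to N8, and N8 bears one hydrogen.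

Now the right side, where the molecule is the amide. One bond is new: N8-C2 forms, joining the nitrogen to the methylene end. One bond is gone: O4-C5 breaks, and C5 holds no oxygen on this side. At the amide end, C3-O4 rises to a double bond, which makes C3 a carbonyl carbon, and N8-C3 drops to a single bond. Along the carbon chain, C5-C1 rises to a double bond and C1-C2 drops to a single bond. C5 is no stereocentre on the right. The new double bond is drawn trans, with the benzene ring on C5 and C2 on C1 at opposite ends and on opposite sides.

The geometries come from B3LYP-D3(BJ)/def2-SVP and stay the same at both levels; each reaction energy is taken between the reactant and the product, each at its lowest located minimum; all energies are electronic energies in the gas phase.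

At B3LYP-D3(BJ)/def2-SVP this step's reaction energy is -23.9 kcal/mol; at B3LYP-D3(BJ)/def2-TZVP it is -22.3 kcal/mol: the reaction energy shifts by +1.6 kcal/mol.

Among the 279 steps counted for this class, the median shift is +1.6 kcal/mol, with eight of ten between +0.6 kcal/mol and +2.5 kcal/mol; this step is among those counted and lies inside that span.

Given a further step of the class, the reaction energy at B3LYP-D3(BJ)/def2-TZVP is estimated as the one at B3LYP-D3(BJ)/def2-SVP plus 1.6 kcal/mol, give or take 1.0 kcal/mol, that span's farthest reach from its median; the margin is on the shift between the two levels alone, not on how accurate either level is.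

Worked on this step, -23.9 kcal/mol plus 1.6 kcal/mol makes -22.3 kcal/mol: the value at B3LYP-D3(BJ)/def2-TZVP, to the tenth.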